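Take the step as drawn: `N#CC[C:3]#[N+:8][S-:6].C[C:9]1=[CH:5]CCC1=O>>C[C@:9]12C(=O)CC[C@H:5]1[S:6][N:8]=[C:3]2CC#N`. In the left-hand molecule, C3 carries a methylene group bearing a cyano group, and C3 is triple-bonded to N8, which holds S6 at the end of the chain. In the ring partner, C9 carries a methyl group and stands next to the ketone carbon, while C5 carries one hydrogen and a ring methylene. The ring has five atoms, and C9 and C5 share its double bond. In the product, C3-C9 and S6-C5 are new bonds, C9-C5 drops to a single bond, and C3-N8 is drawn as a double bond. C3, N8, S6, C5 and C9 make up a new five-membered ring fused to the old one. As drawn, from left to right, this step is a 1,3-dipolar cycloaddition of a nitrile sulfide to an alkene.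

The forecaster reasoned that the fragile nitrile sulfide would be a strongly reactive partner. It thought the cyano group would lower that reactivity somewhat. The methyl group and the quaternary centre forming at C9 should add a cost at the transition state. The three substituents on the alkene should add to it. The forecaster concluded that the barrier would not be very low. Turning the weak nitrile sulfide pi system and the alkene pi bond into two sigma bonds should be strongly downhill. The fused ring system and the lost enone conjugation should take only a little back.

For the height of this barrier, energies are given in electronic energy at ωB97M-V/def2-TZVP//B3LYP-D3(BJ)/def2-SVP in the gas phase, unless something else is named, and a barrier is counted from the separated molecules. The calculation finds a 3.2 kcal/mol barrier in electronic energy above the separated molecules at ωB97M-V/def2-TZVP//B3LYP-D3(BJ)/def2-SVP in the gas phase. The blind forecast of 17.0 kcal/mol for the barrier in electronic energy above the separated molecules at ωB97M-V/def2-TZVP//B3LYP-D3(BJ)/def2-SVP in the gas phase lies 13.8 kcal/mol over the calculated value.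

Zero-point energy is the next term, with a 4.4 kcal/mol barrier in electronic energy with zero-point energy above the separated molecules at ωB97M-V/def2-TZVP//B3LYP-D3(BJ)/def2-SVP in the gas phase. On to enthalpy, where going from electronic energy to enthalpy at B3LYP-D3(BJ)/def2-SVP in the gas phase moves the barrier, counted from the separated molecules, by 0.6 kcal/mol, which counts as about the same. The free energy comes next, and the harmonic treatment gives a 17.9 kcal/mol barrier in free energy (harmonic, 1 atm) above the separated molecules at ωB97M-V/def2-TZVP//B3LYP-D3(BJ)/def2-SVP in the gas phase. Going from electronic energy to free energy (harmonic, 1 atm) at B3LYP-D3(BJ)/def2-SVP in the gas phase raises the barrier, counted from the separated molecules, by 14.7 kcal/mol. Changing how the low modes are treated gives an 18.4 kcal/mol barrier in free energy (low modes after Grimme, 1 atm) above the separated molecules at ωB97M-V/def2-TZVP//B3LYP-D3(BJ)/def2-SVP in the gas phase.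

A standard state names the reference amount of each species, a fixed concentration for dissolved molecules and a fixed pressure for a gas. On the concentration footing, the harmonic treatment gives a 16.0 kcal/mol barrier in free energy (harmonic, 1 M) above the separated molecules at ωB97M-V/def2-TZVP//B3LYP-D3(BJ)/def2-SVP in the gas phase. The low-mode treatment on that footing shows a 16.5 kcal/mol barrier in free energy (low modes after Grimme, 1 M) above the separated molecules at ωB97M-V/def2-TZVP//B3LYP-D3(BJ)/def2-SVP in the gas phase.

The path ends with a -41.6 kcal/mol reaction energy in electronic energy between the minima at the two ends of the path at ωB97M-V/def2-TZVP//B3LYP-D3(BJ)/def2-SVP in the gas phase. The geometry method shows a -31.3 kcal/mol reaction energy in electronic energy between the minima at the two ends of the path at B3LYP-D3(BJ)/def2-SVP in the gas phase. The separate molecules give a -53.6 kcal/mol reaction energy in electronic energy between the separate, relaxed molecules of the two sides at ωB97M-V/def2-TZVP//B3LYP-D3(BJ)/def2-SVP in the gas phase. The blind forecast of -40.0 kcal/mol for the reaction energy in electronic energy between the separate, relaxed molecules of the two sides at ωB97M-V/def2-TZVP//B3LYP-D3(BJ)/def2-SVP in the gas phase lies 13.6 kcal/mol over the calculated value.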